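The forecaster thought at once of a four-centre fragmentation when it saw the reactant `C[CH:3]([CH:1]=O)[C:6](=O)[CH:9]=O` set beside its two products. As drawn, C3 bears a methyl group and the formyl carbon C1, and its neighbour C6 is a ketone carbon that bears the other formyl carbon, C9. Between the reactant and the products `C[CH:3]=[C:6]=O` and `O=[CH:9][CH:1]=O`, C3-C1 breaks, C6-C9 breaks, and C9-C1 forms as a new bond that joins the two formyl carbons. The four reacting atoms make up a ring of four at the saddle point.

The forecaster reasoned that a four-membered ring of this kind would have no favourable orbital match, so that the barrier should stand well above that of a six-centre step. It expected some relief from the three carbonyl groups, which were thought to spread the developing charges. The forecaster judged the transition state to be central, with both breaking bonds expected to be considerably stretched. Of the two cleavages, the forecaster expected C3-C1 to be the more stretched, because it thought that the growing double-bond character between C3 and C6, supported by the methyl group, would help that bond apart. It expected C6-C9 to be somewhat less stretched than that.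

The geometry comes before the energies in what follows. At the saddle point the calculation gives lengths of 1.85 Å for C9-C1 and 1.68 Å for C3-C1 and 2.23 Å for C6-C9 at the transition state. A second description of the same structure counts bond orders; by bond order is meant the Wiberg bond order in the IAO basis, by charge the IAO charge, at B3LYP-D3(BJ)/def2-SVP on the data set's geometries. For the new bond between the formyl carbons the calculation gives a C9-C1 bond order of 0.54 at the transition state. For the two bonds that break, the bond order of C3-C1 at the transition state, 0.70, is larger than that of C6-C9, 0.21. Expressed as shares of each bond's change, C3-C1 has made 28% of its change in bond order at the transition state, and C6-C9 has made 78% of its change in bond order. For the bond within the emerging ketene the calculation gives a C3-C6 bond order of 1.17. Averaged over the ring, the three forming and breaking bonds have made 54% of their change in bond order on average, and the calculation assigns a synchronicity of 0.76 at the transition state.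

The question of height needs a convention: barriers are counted from the reactant as the data set optimised it on its own; unless something else is named they are given in electronic energy, in the gas phase, at B3LYP-D3/TZVP. Bond orders and charges are ours, at B3LYP-D3(BJ)/def2-SVP on the geometries of the RGD1 data set; the energies are that set's own, at B3LYP-D3/TZVP; the set assigned the saddle point to this reaction with a trained classifier, and it reports no path followed from it at a DFT level. On that footing the calculation gives a barrier of 66.0 kcal/mol in electronic energy at B3LYP-D3/TZVP in the gas phase (above the reactant as the data set optimised it on its own). The balance between the two sides is a reaction energy in electronic energy at B3LYP-D3/TZVP in the gas phase (between the molecules of the two sides, each as the data set optimised it on its own) that comes to 25.6 kcal/mol. For the back reaction of the two products the calculation gives a reverse barrier of 40.4 kcal/mol in electronic energy at B3LYP-D3/TZVP in the gas phase (above the separate products, each as the data set optimised it on its own).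

The verdicts can now be taken item by item. On the height of the saddle point: the blind forecast of 58.0 kcal/mol for the barrier in electronic energy at B3LYP-D3/TZVP in the gas phase (above the reactant as the data set optimised it on its own) came out 8.0 kcal/mol too low. On the bond from C3 to its formyl carbon: the blind forecast of 2.15 Å for C3-C1 at the transition state came out 0.47 Å too long. On the bond from the ketone carbon to C9: the forecast of 2.05 Å for C6-C9 came out 0.18 Å too short. On the position of the saddle point between the two sides: the blind forecast that the transition state would be central holds: this is a central transition state.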